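On seeing the two molecules, the forecaster pictured both hydrogens of the amine in flight at once toward the carbon-carbon double bond. The structures themselves are `CNC` and `[H]/N=C(/C)C=C`, and the whole change reads `[H]/N=C(/C)[CH:7]=[CH2:5].C[NH:3][CH3:9]>>C[N:3]=[CH2:9].[H]/N=C(/C)[CH2:7][CH3:5]`. What can be read off the drawings? C9-H9 breaks and N3-H3 breaks, while H9-C5 forms and H3-C7 forms. To fix the names, partner A is `C[NH:3][CH3:9]`, which bears H9, N3, H3 and C9, and partner B is `[H]/N=C(/C)[CH:7]=[CH2:5]`, which bears C5 and C7. The six reacting atoms C9, H9, C5, C7, H3 and N3 close a ring of six atoms at the saddle point.

The forecaster reasoned that H9 would leave as a hydride and that H3 would leave as a proton. It reasoned that the push of electrons would have to end at the imine carbon and nitrogen, which it thought to be a weak sink. The forecaster judged that the amine would give up its hydride only with effort, and that the hydrogen on nitrogen would not be very acidic. A costly climb was therefore expected. For the geometry, the forecaster expected the hydride transfer to run ahead, with the new bond to C5 still stretched at the saddle. The forecaster thought that the bond from nitrogen to H3 would be only somewhat lengthened there. With making and breaking both expected to be partway along, the forecaster guessed a central transition state.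

What has to be known first is where H9 stands at the saddle point. The optimised structure has H9-C5 measuring 1.23 Å at the transition state, against H9-C5 measuring 1.10 Å at the product end of the path. The blind forecast of 1.42 Å for H9-C5 at the transition state is 0.19 Å longer than the calculated value.

And where is H3? Starting from N3-H3 measuring 1.02 Å at the reactant end of the path, the saddle point shows N3-H3 measuring 1.13 Å at the transition state. On this second length, the forecast of 1.18 Å for N3-H3 is 0.05 Å longer than the calculated value and counts as a hit.

Lengths alone do not say how far a bond has changed, and a convention is needed: the charges are IAO charges and the bond orders are of Wiberg's kind, in the IAO basis, at B3LYP-D3(BJ)/def2-SVP. For the hydrogen coming from carbon, C9-H9 has covered 70% of the way to its product bond order at the transition state, and H9-C5 has covered 69% of the way to its product bond order. For the hydrogen coming from nitrogen, N3-H3 has covered 24% of the way to its product bond order, and H3-C7 has covered 24% of the way to its product bond order. Over the whole ring, the four forming and breaking bonds have made 47% of their change in bond order on average. As to the place of the saddle point on the path, the blind forecast that the transition state would be central holds: the saddle point is central.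

Which way does charge move between the molecules? In the calculation, partner A has given up 0.29 e of charge at the transition state.

How high is the climb? Before any energy its terms must be set: the level is M06-2X/def2-TZVP//B3LYP-D3(BJ)/def2-SVP in the gas phase and the energies are given in electronic energy, unless something else is named; a barrier is counted from the complex of the two partners. The computed path has a barrier in electronic energy above the complex of the two partners at M06-2X/def2-TZVP//B3LYP-D3(BJ)/def2-SVP in the gas phase that comes to 45.1 kcal/mol. The blind forecast of 33.0 kcal/mol for the barrier in electronic energy above the complex of the two partners at M06-2X/def2-TZVP//B3LYP-D3(BJ)/def2-SVP in the gas phase lies 12.1 kcal/mol under the calculated value.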